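Which bonds have to be made and broken in `COC[CH2:4][OH:9].CC(C)[CH:1]=[O:3]>>COC[CH:4]=[O:9].CC(C)[CH2:1][OH:3]`, and what is the barrier of this step? As drawn, from left to right, this step is an uncatalysed transfer of two hydrogens from an alcohol to a carbonyl group.

Two bonds have to be made: H4-C1 forms and H9-O3 forms. Two have to be broken: H4-C4 breaks and O9-H9 breaks. The molecule that gives up the hydrogens is the alcohol `COC[CH2:4][OH:9]`. Its reacting carbon C4 is a methylene carbon that bears the hydroxyl oxygen O9, the hydrogen H4, a second hydrogen that stays in place, and a methoxymethyl group. H9 is the hydroxyl hydrogen on O9. The molecule that takes them up is the aldehyde `CC(C)[CH:1]=[O:3]`. Its carbon C1 bears the doubly bonded oxygen O3, one hydrogen and an isopropyl group, and O3 has no other neighbour.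

H4 passes from C4 to C1, a transfer from carbon to carbon. H9 passes from O9 to O3, a transfer from oxygen to oxygen. The two hydrogens leave two bonded atoms of the alcohol and arrive on two bonded atoms of the aldehyde. Between those atoms, C4-O9 rises to a double bond and C1-O3 drops to a single bond. The methoxy group and the isopropyl group take no part in any of these changes, and no carbon-carbon bond is made or broken.

What is new in the products is this: C4 is now the carbonyl carbon of the aldehyde `COC[CH:4]=[O:9]` and bears one hydrogen, while C1 in the alcohol `CC(C)[CH2:1][OH:3]` bears H4 beside its original hydrogen, and O3 bears the former H9.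

The geometries come from B3LYP-D3(BJ)/def2-SVP; the barriers, electronic energies in the gas phase, count from the separated molecules. +1.3 kcal/mol: by so much this step's barrier moves from M06-2X/def2-TZVP, 27.8 kcal/mol, to ωB97M-V/def2-TZVP, 29.1 kcal/mol. For that change the class's median is +1.3 kcal/mol over 92 steps computed alike; eight of ten lie between +0.9 kcal/mol and +1.6 kcal/mol; this step lies inside that span. For a next step of this class computed alike: add the class's median to the barrier at M06-2X/def2-TZVP and allow for 0.4 kcal/mol: in eight of ten or more of these steps the sum lay that near the barrier at ωB97M-V/def2-TZVP. On this step itself 27.8 kcal/mol with the median added gives 29.1 kcal/mol, 0.0 kcal/mol from the 29.1 kcal/mol at ωB97M-V/def2-TZVP: within that allowance; taken as it is, the barrier at M06-2X/def2-TZVP misses that at ωB97M-V/def2-TZVP by 1.3 kcal/mol; this step is itself among the 92 steps counted.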